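A: What the forecaster could see was the drawn reaction, `C=[C:4]([CH:2](O)[O:7]O)[CH:8](C)C>>C=[C:4]=[CH:2]O.C[CH:8](C)[O:7]O`, and the list of bonds that change. What it could not see was any length, bond order or energy of the calculation.

B: Then read me the drawing.

A: In the reactant `C=[C:4]([CH:2](O)[O:7]O)[CH:8](C)C`, C4 carries a methylene group, the isopropyl carbon C8 and the carbon C2. C2 bears a hydroxyl group and the oxygen O7, and O7 is bonded to a second oxygen that carries a hydrogen. In the products, `C=[C:4]=[CH:2]O` and `C[CH:8](C)[O:7]O`, C8 is bonded to O7. C8-O7 forms, C8-C4 breaks, C2-O7 breaks, and C2-C4 rises to a double bond. The reacting atoms make a ring of four atoms at the transition state.

B: How did the forecaster reason toward a barrier?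

A: The forecaster reasoned that moving a saturated alkyl group inside so small a ring is costly, because the migrating carbon would have to hold both partners with poor overlap. It thought that the hydroxyl group on C2 would help a little by pushing electron density toward the breaking carbon-oxygen bond. The forecaster judged the hydroperoxy end a tolerable leaving group. It also expected that the two fragments would gain little stability over the reactant. From all this it expected a high barrier of the kind it thought typical for four-centre rearrangements.

B: And the look of the transition state?

A: The forecaster pictured an exchange at O7 in which making and breaking should be roughly balanced, so it expected a central transition state. It expected C2-O7 to be stretched well past its normal length. The new bond from C8 to O7 should, it thought, still be long.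

The saddle point and the energies are the RGD1 data set's: electronic energies at B3LYP-D3/TZVP in the gas phase, each side as the set optimised it, each molecule on its own. The set assigned the saddle point to this reaction with a trained classifier and reports no path followed from it at a DFT level. Bond orders (Wiberg, IAO basis) and IAO charges are ours, at B3LYP-D3(BJ)/def2-SVP on the set's geometries.

B: Take the new bond at the saddle point.

A: The optimised saddle point has C8-O7 at 1.91 Å at the transition state. The forecast of 2.10 Å for C8-O7 was 0.19 Å too long.

B: What of the oxygen's old bond?

A: There the geometry shows C2-O7 at 1.55 Å. On that length, the forecast of 2.00 Å for C2-O7 was 0.45 Å too long.

B: The third bond of the ring?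

A: The structure has C8-C4 at 2.59 Å, with a bond order of 0.29 for C8-C4. Beside it, the bond order of C8-C4 at the transition state, 0.29, is smaller than that of C2-O7, 0.72.

B: How far has each bond changed in that one picture?

A: In shares of bond order, C8-C4 stands at 71% of its change in bond order at the transition state, C8-O7 stands at 46% of its change in bond order, and C2-O7 stands at 23% of its change in bond order. Over the set, the three forming and breaking bonds have made 47% of their change in bond order on average. The blind forecast that the transition state would be central holds: the saddle point is central.

B: Now the energies. How do the two sides compare?

A: The calculation finds a reaction energy of 37.7 kcal/mol. At this level the separate fragments lie well above the reactant, higher than the forecast of little gain in stability suggested. For the way back there is a reverse barrier above the separate products that comes to 61.9 kcal/mol.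

B: And the forward climb?

A: It comes out as a barrier of 99.6 kcal/mol above the reactant. The blind forecast of 55.0 kcal/mol for the barrier was 44.6 kcal/mol too low.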